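We begin at the reactant end of the path, with two molecules on the board and every bond as drawn. We write the whole step out as `COC[N:3]=[N+:5]=[N-:7].C[C:8](C1OCCO1)=[CH2:2]>>COC[N:3]1[N:5]=[N:7][CH2:2][C@@:8]1(C)C1OCCO1`.

The step drawn here, read from left to right, is a 1,3-dipolar cycloaddition of an azide to an alkene.

Take the azide. N3 carries the methoxymethyl group, N5 stands in the middle of the chain of three nitrogen atoms and bears the formal positive charge, and N7 at the open end bears the formal negative charge. Now the alkene. C8 carries a methyl group and a ring with two oxygen atoms in it, and C2 is a methylene end joined to C8 by the double bond. That ring has five members and stands unchanged on both sides of the arrow.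

Two bonds form: N3 joins C8 and N7 joins C2. The new bond N3-C8 closes one side and the new bond N7-C2 closes the other, and the three nitrogen atoms and the two alkene carbons end up in one ring. On the right of the arrow N3-N5 drops to a single bond, and C8-C2 drops to a single bond as well. C8 ends up bonded to N3, C2, the methyl group and a carbon of the oxygen-bearing ring.

Before we walk along the path, we settle how its numbers are to be read. Unless the sentence names something else, read every energy as electronic energy at B3LYP-D3(BJ)/def2-SVP in the gas phase and every barrier as measured from the complex of the two partners. The bond orders are of Wiberg's kind, in the IAO basis and the charges are IAO charges.

On the way up, the pairs to watch are N3 with C8 and N7 with C2. The point at 27% of the stretch of the path in which the bonds change has an electronic energy at B3LYP-D3(BJ)/def2-SVP in the gas phase of 16.4 kcal/mol above the complex of the two partners, with 2.33 Å for N3-C8 (bond order 0.15), 2.31 Å for N7-C2 (0.19).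

Where on this stretch does the transition state lie? The transition state is reached at 45% of the stretch of the path in which the bonds change. How far have the bond changes come at that spot? Judged by how far the bond changes have come at the transition state, 36% on average (under 40% early, over 60% late), the transition state is early; the per cent of the stretch says where it lies on the way, which is another measure. How high does the transition state stand? The calculation finds a barrier that comes to 18.9 kcal/mol in electronic energy above the complex of the two partners at B3LYP-D3(BJ)/def2-SVP in the gas phase. Beside it stands a barrier that comes to 24.1 kcal/mol in electronic energy above the complex of the two partners at ωB97M-V/def2-TZVP//B3LYP-D3(BJ)/def2-SVP in the gas phase. The path has a single stage.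

We go on beyond the transition state, to the same two pairs, N3 with C8 and N7 with C2. The point at 99% of the stretch of the path in which the bonds change has an electronic energy at B3LYP-D3(BJ)/def2-SVP in the gas phase of 10.6 kcal/mol below the complex of the two partners, with 1.63 Å for N3-C8 (bond order 0.86), 1.51 Å for N7-C2 (0.98). The point at 99% of that stretch is not the path's end: its energy stands 10.8 kcal/mol above the minimum at the product end of the path. The step has a -21.4 kcal/mol reaction energy in electronic energy between the minima at the two ends of the path at B3LYP-D3(BJ)/def2-SVP in the gas phase.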